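`CO[CH2:5][C@@H:9](C)[CH2:3][OH:7]`

Three bonds have to break and one has to form. C5-H5 breaks, C9-C3 breaks, O7-H7 breaks, and H5-H7 forms. The reactant is `CO[CH2:5][C@@H:9](C)[CH2:3][OH:7]`, a chain in which C5 carries a methoxy group and the hydrogen H5, C9 carries a methyl group, and C3 carries the hydroxyl oxygen O7 with its hydrogen H7.

What comes out of these changes? Reading the structures as drawn, C5-C9 rises to a double bond and gives the enol ether `C/C=C\OC`. C3-O7 rises to a double bond and gives formaldehyde, `C=O`. The two hydrogens leave as `[H][H]`. One molecule becomes three.

Which atoms take part at the saddle point? Going round from H5 to C5, C9, C3, O7 and H7 and back to H5, the reacting atoms form a ring of six atoms.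

Several things are open. Where on the path does the transition state lie? How far has each of the four bonds come there? Do the bonds change in one go or in separate stages? How high is the barrier?

Two conventions are needed for the answers. On the bonds, by bond order is meant the Wiberg bond order in the IAO basis. On the energies, barriers are counted from the minimum at the reactant end of the path; unless something else is named they are given in electronic energy, in the gas phase, at B3LYP-D3(BJ)/def2-SVP.

Where is the top of the path? According to the calculation, the transition state lies at 43% of the stretch of the path in which the bonds change.

What do the four bonds look like there? The things to look at are the distance between the two hydrogens, the hold that C5 and O7 still have on them, and the carbon-carbon link to the formaldehyde carbon. The computed path shows that at 43% of the stretch of the path in which the bonds change the electronic energy at B3LYP-D3(BJ)/def2-SVP in the gas phase is 78.0 kcal/mol above the minimum at the reactant end of the path, with H5-H7 at 0.89 Å (bond order 0.62), C5-H5 at 1.84 Å (0.21), C9-C3 at 2.03 Å (0.48), O7-H7 at 1.39 Å (0.29).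

How do the breaking bonds compare at this point? For the two bonds at carbon, C5-H5 is further along than C9-C3 at the transition state. For the hydroxyl bond, O7-H7 is further along than C9-C3 at the transition state. As to the character of the saddle point, judged by how far the bond changes have come, the transition state is late.

Is there a pause between the changes? In the calculation, along the path the bonds change in one stage.

How high is the barrier? The path's own level of theory yields a barrier of 78.0 kcal/mol in electronic energy above the minimum at the reactant end of the path at B3LYP-D3(BJ)/def2-SVP in the gas phase. A single-point energy on the same geometries yields a barrier of 87.6 kcal/mol in electronic energy above the minimum at the reactant end of the path at ωB97M-V/def2-TZVP//B3LYP-D3(BJ)/def2-SVP in the gas phase.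

What remains to be seen beyond the top? Next to look at is the product end of the stretch, with the hydrogen molecule, its distances to C5 and O7, and the gap between C9 and C3. There, at 96% of the stretch of the path in which the bonds change the electronic energy at B3LYP-D3(BJ)/def2-SVP in the gas phase is 60.8 kcal/mol above the minimum at the reactant end of the path, with H5-H7 at 0.77 Å (bond order 0.93), C5-H5 at 2.52 Å (0.01), C9-C3 at 2.32 Å (0.13), O7-H7 at 1.87 Å (0.05).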